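An azide group and a ring nitrogen are the reacting partners, both within one molecule: `Cc1co[c:8]([N:2]=[N+:4]=[N-:9])[n:3]1>>Cc1co[c:8]2[n:2][n:4][n:9][n:3]12`. The step drawn here, read from left to right, is an azide-tetrazole ring closure. On the left stands an oxazole ring with the azide group on C8 and a methyl group on the ring carbon bonded to N3. N3 and the azide group are both attached at C8, N3 as a ring atom and the azide group through N2. The azide chain runs from N2 through N4, which bears a formal positive charge, to the terminal N9, which bears a formal negative charge. On the right stands a bicyclic molecule with no formal charges, in which the oxazole ring is fused to a tetrazole ring. The one new bond is N3-N9, which closes the five-membered ring of C8, N2, N4, N9 and N3. As drawn, no bond is gone. C8-N2 gains double-bond character. C8-N3 is the bond that the two rings share in the product. In this class one molecule becomes another; the level is B3LYP-D3(BJ)/def2-SVP in the gas phase, for geometries and harmonic frequencies too; both reaction energies are taken between the reactant and the product, each at its lowest located minimum, the reactant side's energy being taken off the product side's. This step's reaction energy is 13.8 kcal/mol in electronic energy and 14.7 kcal/mol with zero-point energy: a correction of +0.9 kcal/mol. Zero-point energy is what vibrations hold even at absolute zero; as many molecules leave as entered, and what changes is how stiff the vibrations are. Over all 14,077 computed steps in which one molecule becomes another, whatever their class, none larger than 26 non-hydrogen atoms, the median correction is 0.0 kcal/mol, four in five from -0.9 kcal/mol to +1.8 kcal/mol; a step of an unknown class can go by its electronic reaction energy alone, give or take 1.8 kcal/mol. Among 401 counted steps of this class the median correction is +1.0 kcal/mol; +0.9 kcal/mol to +1.7 kcal/mol holds four in five; this step lies at the lower end of that range. With the class known, add 1.0 kcal/mol to a further step's electronic reaction energy to get the one with zero-point energy, with a margin of 0.7 kcal/mol, as far as that range reaches from the median; what the margin covers is the correction's spread, not the error of a reaction energy. Worked on this step, the rule by the count of molecules keeps 13.8 kcal/mol; computed: 14.7 kcal/mol; 0.9 kcal/mol apart, inside the count's margin of 1.8 kcal/mol. The class's rule on this step: 13.8 kcal/mol plus 1.0 kcal/mol gives 14.8 kcal/mol, 0.1 kcal/mol from the computed 14.7 kcal/mol, inside the class's margin of 0.7 kcal/mol; of the two the class's rule lands nearer.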